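How far does the barrier of this step differ from one level of theory to another?

Two new bonds have to be made in `C1C[CH:3]=[CH:7][CH:9]=[CH:5]C1.N#C[C:8]#[CH:4]>>N#C[C:8]1=[CH:4][C@H:3]2CCC[C@@H:5]1[CH:9]=[CH:7]2`: C3-C4 and C5-C8. Look at the partners one at a time. C3 and C5 are the two ends of the chain C3, C7, C9, C5 inside the seven-membered ring of `[CH:7]1=[CH:3]CCC[CH:5]=[CH:9]1`. C4 and C8 are the two carbons of the triple bond in `[CH:4]#[C:8]C#N`, and the cyano group stands on C8. Now the bonds between these atoms. C3-C7 drops to a single bond, and C9-C5 drops to a single bond. C7-C9 rises to a double bond. C4-C8 drops to a double bond. The drawn product `N#C[C:8]1=[CH:4][C@@H:3]2[CH:7]=[CH:9][C@H:5]1CCC2` has a new six-membered ring through C3, C4, C8, C5, C9 and C7, and three methylene groups bridge C3 and C5.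

As drawn, from left to right, this step is a Diels-Alder reaction with an alkyne as the dienophile.

In the calculation, the reacting atoms form a ring of six atoms at the saddle point. The saddle point and the minima on both sides were optimised at B3LYP-D3(BJ)/def2-SVP, the geometry's own level. Every other level here is a single point on those structures, with no new optimisation. Three questions stand open. What does a change of level do to the barrier of this one saddle point? How high is the barrier at each level? And what is the reaction energy at each level?

Energies are given in electronic energy at B3LYP-D3(BJ)/def2-SVP in the gas phase and a barrier is counted from the separated molecules, unless something else is named.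

Take the shifts before the barriers. For a change of basis set alone, going from B3LYP-D3(BJ)/def2-SVP to B3LYP-D3(BJ)/def2-TZVP//B3LYP-D3(BJ)/def2-SVP, in electronic energy in the gas phase, raises the barrier, counted from the separated molecules, by 2.2 kcal/mol. Next take a level with another functional and another basis set: going from B3LYP-D3(BJ)/def2-SVP to M06-2X/6-311+G(d,p)//B3LYP-D3(BJ)/def2-SVP, in electronic energy in the gas phase, raises the barrier, counted from the separated molecules, by 4.1 kcal/mol. Then keep the basis set of the geometry's own level and take another functional: going from B3LYP-D3(BJ)/def2-SVP to PBE0-D3(BJ)/def2-SVP//B3LYP-D3(BJ)/def2-SVP, in electronic energy in the gas phase, lowers the barrier, counted from the separated molecules, by 1.8 kcal/mol.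

Now the barriers themselves, in the same order of levels.

One set of structures, the saddle point and the minima on both sides as optimised at B3LYP-D3(BJ)/def2-SVP, gives a barrier in electronic energy above the separated molecules in the gas phase of 15.2 kcal/mol at B3LYP-D3(BJ)/def2-SVP, 17.4 kcal/mol at B3LYP-D3(BJ)/def2-TZVP, 19.3 kcal/mol at M06-2X/6-311+G(d,p) and 13.4 kcal/mol at PBE0-D3(BJ)/def2-SVP.

The same set of structures also serves for the whole step, from `C1=CCCCC=C1` and `C#CC#N` to `N#CC1=C[C@@H]2C=C[C@H]1CCC2`. The calculation assigns the step a -57.3 kcal/mol reaction energy in electronic energy between the separate, relaxed molecules of the two sides at B3LYP-D3(BJ)/def2-SVP in the gas phase. Single points on those structures then give a -51.4 kcal/mol reaction energy in electronic energy between the separate, relaxed molecules of the two sides at B3LYP-D3(BJ)/def2-TZVP//B3LYP-D3(BJ)/def2-SVP in the gas phase. Next comes a -57.9 kcal/mol reaction energy in electronic energy between the separate, relaxed molecules of the two sides at M06-2X/6-311+G(d,p)//B3LYP-D3(BJ)/def2-SVP in the gas phase. Last comes a -67.7 kcal/mol reaction energy in electronic energy between the separate, relaxed molecules of the two sides at PBE0-D3(BJ)/def2-SVP//B3LYP-D3(BJ)/def2-SVP in the gas phase.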